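`C[N:7]1[C:3](=[O:8])[C:4](=O)[CH:2]=[C:9]1C(F)(F)F>>C/[N:7]=[C:9](\C(F)(F)F)[CH:2]=[C:4]=O.[C-:3]#[O+:8]`

`CC(C)(C)[C:9]1=[CH:2][C:4](=O)[C:3](=[O:8])[N:7]1C>>CC(C)(C)/[C:9](=[N:7]\C)[CH:2]=[C:4]=O.[C-:3]#[O+:8]`

The two reactions drawn here belong to one class: read from left to right, each is a loss of carbon monoxide from a pyrrole-2,3-dione to an imidoylketene.

The reacting core is the same in the trifluoromethyl member and the tert-butyl member. Each reactant is a five-membered ring of one nitrogen and four carbons. The ring runs N7, C3, C4, C2, C9 and back to N7, with a methyl group on N7. C3 carries the carbonyl oxygen O8, C4 carries another carbonyl oxygen, C2 carries one hydrogen, and C2 and C9 share the ring's carbon-carbon double bond. Two bonds break, N7-C3 and C3-C4, and no bond forms. The ring opens to a chain, and C3 departs with O8, where C3-O8 rises to a triple bond. In the chain, N7-C9 rises to a double bond, C2-C9 drops to a single bond and C4-C2 rises to a double bond. The members differ in one group, the one on C9: trifluoromethyl in the trifluoromethyl member, tert-butyl in the tert-butyl member. C9 is bonded to N7, so the group stands next to an atom of a breaking bond, on an atom that keeps all its neighbours. Each reaction gives carbon monoxide and an open-chain imidoylketene that still bears the group on C9.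

Electronic energy and the gas phase apply to every barrier here; two barriers that lie 1.0 kcal/mol or less apart count as too close to call; one set of geometries, from B3LYP-D3(BJ)/def2-SVP, serves both levels; the zero of both barriers is the reactant at its lowest located minimum.

The trifluoromethyl member comes to a barrier of 43.2 kcal/mol at B3LYP-D3(BJ)/def2-SVP, the tert-butyl member to one of 47.7 kcal/mol, a gap of 4.5 kcal/mol with the trifluoromethyl member as the lower.

At B3LYP-D3(BJ)/def2-TZVP the barrier is 38.6 kcal/mol for the trifluoromethyl member and 43.3 kcal/mol for the tert-butyl member: the two lie 4.7 kcal/mol apart, and the trifluoromethyl member has the lower barrier.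

The barriers move by -4.6 kcal/mol for the trifluoromethyl member and by -4.4 kcal/mol for the tert-butyl member between B3LYP-D3(BJ)/def2-SVP and B3LYP-D3(BJ)/def2-TZVP: the gap (the tert-butyl member's barrier less the trifluoromethyl member's) goes from +4.5 kcal/mol to +4.7 kcal/mol and so moves by 0.2 kcal/mol.

Among 218 counted pairs that 155 reactions of the class form, a gap moves by 0.3 kcal/mol in the median where a barrier moves by 5.1 kcal/mol (sizes alone), and by 0.5 kcal/mol or less in eight pairs of ten; 152 of the pairs have a gap that is called at B3LYP-D3(BJ)/def2-SVP: at B3LYP-D3(BJ)/def2-TZVP the order is kept in 139 of these, turned round in none and too close to call in 13; the count takes in this pair too.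

If a further pair of this class is in question, take the gap at B3LYP-D3(BJ)/def2-SVP as the estimate of the gap at B3LYP-D3(BJ)/def2-TZVP, usually to within 0.5 kcal/mol; a barrier by itself moves by 5.1 kcal/mol in the median, at least twice as far as a gap (0.3 kcal/mol); what is counted is what the change of level does to a pair's gap, not the error of either level.

Here the gap moves by 0.2 kcal/mol, which is within the allowance of 0.5 kcal/mol; and the order stands: the lower barrier is the trifluoromethyl member's at B3LYP-D3(BJ)/def2-SVP and at B3LYP-D3(BJ)/def2-TZVP.

How often such an estimate holds was counted on some computed cases of the class; for further cases it may hold less often.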